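In `O=C(C(F)(F)F)[C@H:8]1[CH:7]=[N:5][CH2:9]1>>O=C(C(F)(F)F)/[CH:8]=[CH:7]\[N:5]=[CH2:9]` one bond has to be broken, C8-C9, and no bond forms between atoms that stood apart as drawn. The other changes are changes of order among atoms already joined: C8-C7 rises to a double bond, N5-C9 rises to a double bond, and C7-N5 drops to a single bond.

Start from the reactant, `O=C([C@H:8]1[CH:7]=[N:5][CH2:9]1)C(F)(F)F`. Its ring counts four atoms, C8, C7, N5 and C9 in that order, closed by the bond from C9 back to C8. The one double bond of the ring lies between C7 and N5. C7 carries one hydrogen, C9 is a methylene carbon, and C8 carries one hydrogen and the trifluoroacetyl group, a carbonyl carbon bound to oxygen and to the trifluoromethyl group. C8 is also the one stereocentre as drawn.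

Now walk around the ring with the bonds in hand. C8-C9 breaks, so the ring opens and the four atoms become a chain with C9 at one end and C8 at the other. C9 has lost a bond to carbon and has to find its fourth bond elsewhere; the neighbour left to it is N5, so the methylene carbon ends up doubly bound to nitrogen. C8 has lost the same bond, and its neighbour C7 supplies the second bond of a new double bond. The double bond that stood between C7 and N5 is the one given up, and those two atoms stay joined by a single bond. Every atom keeps its count of bonds, and neither structure is drawn with a formal charge. The result is `[CH2:9]=[N:5]/[CH:7]=[CH:8]\C(=O)C(F)(F)F`: an open chain with a methylene end on N5, two double bonds separated by a single bond, and the trifluoroacetyl group still on C8. The stereocentre at C8 is gone in this structure. Nothing in the carbonyl or the trifluoromethyl group appears among the bonds that change. At the saddle point between these two structures, the carbonyl of the trifluoroacetyl group is s-trans to the forming C8-C7 double bond in the calculation.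

Each number in a solvent rests on single points at the gas-phase geometries, in electronic energy at B3LYP-D3(BJ)/def2-SVP, and is set against the gas phase; the barrier is counted from the minimum at the reactant end of the path; up to 0.5 kcal/mol counts as about the same. For this ring opening the calculation gives a barrier of 27.8 kcal/mol in the gas phase. In acetonitrile the conductor-like model lowers the barrier by 0.8 kcal/mol and SMD raises it by 0.1 kcal/mol: the second counts as about the same as in the gas phase. In toluene the conductor-like model lowers the barrier by 0.4 kcal/mol and SMD raises it by 0.2 kcal/mol: both count as about the same as in the gas phase. Acetonitrile and toluene leave the barrier about where the other does, 0.4 kcal/mol apart, both in the conductor-like model. By charge is meant the IAO charge. The labelled atoms are the ring atoms C8, C7, N5 and C9 as drawn, and at them C8-C9 breaks, C8-C7 and N5-C9 each rise to a double bond, and C7-N5 drops to a single bond. Signs aside, the labelled atoms bear about as much charge at the transition state as at the reactant end of the path. Of every 100 steps computed alike whose labelled atoms bear about as much charge, signs aside, at the transition state, acetonitrile in the conductor-like model lowers the barrier in 51, leaves it about the same in 33 and raises it in 16: this step is one of the 51 with the lower barrier; in SMD acetonitrile leaves this step's barrier about the same.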